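I begin at the reactant end: two partners, nothing joined yet. The step as drawn is `[CH:6]#[N+:3][CH2-:4].C[C:2](C)=[CH:5]C(F)(F)F>>C[C:2]1(C)[CH2:4][N:3]=[CH:6][C@H:5]1C(F)(F)F`. The step drawn here, read from left to right, is a 1,3-dipolar cycloaddition of a nitrile ylide to an alkene.

I take the left partner. C6 carries one hydrogen and is triple-bonded to N3. N3 carries the formal plus charge and is singly bonded to C4. C4 is a methylene end with the formal minus charge. So this partner is a chain of three atoms, C6, N3 and C4, with a carbon at each end.

Now the right partner. C2 bears two methyl groups. C5 bears one hydrogen and the trifluoromethyl group. C2 and C5 share a double bond.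

I match these atoms against the product. C6 is joined to C5 there, so C6-C5 forms. C4 is joined to C2, so C4-C2 forms. Two bonds form and none breaks. Both new bonds join carbon to carbon. C5-C2 drops to a single bond. The ring holds C2, C4, N3, C6 and C5, which makes five atoms. In that ring, C4 sits between C2 and N3, and C6 sits between N3 and C5. N3 and C6 share a double bond in the product. The two methyl groups stay on C2, and the trifluoromethyl group stays on C5. C6 still carries its hydrogen.

That is the bookkeeping, and I commit to it. Now I walk the path.

Energies are given in electronic energy at B3LYP-D3(BJ)/def2-SVP in the gas phase and a barrier is counted from the complex of the two partners, unless something else is named. The bond orders are of Wiberg's kind, in the IAO basis and the charges are IAO charges.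

I look at the gaps between C6 and C5 and between C4 and C2: 1% of the way along the stretch of the path in which the bonds change, the electronic energy at B3LYP-D3(BJ)/def2-SVP in the gas phase lies 5.4 kcal/mol above the complex of the two partners; C6-C5 measures 2.73 Å (bond order 0.06), C4-C2 measures 2.82 Å (0.05).

Where does the transition state lie along this stretch? The transition state lies at 32% of the stretch of the path in which the bonds change.

How high is that point? The climb comes to a 10.0 kcal/mol barrier above the complex of the two partners, in electronic energy at B3LYP-D3(BJ)/def2-SVP in the gas phase. Beside it stands an 11.9 kcal/mol barrier above the complex of the two partners, in electronic energy at ωB97M-V/def2-TZVP//B3LYP-D3(BJ)/def2-SVP in the gas phase.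

Do C4-C2 and C6-C5 change together, or one after the other? Along the path C4-C2 and C6-C5 change together.

I look again at C6-C5 and C4-C2: 77% of the way along the stretch of the path in which the bonds change, the electronic energy at B3LYP-D3(BJ)/def2-SVP in the gas phase lies 22.1 kcal/mol below the complex of the two partners; C6-C5 measures 1.93 Å (bond order 0.77), C4-C2 measures 1.93 Å (0.80).

The point at 77% of that stretch is not the path's end: its energy stands 41.1 kcal/mol above the minimum at the product end of the path. The calculation gives a reaction energy of -63.2 kcal/mol between the minima at the two ends of the path, in electronic energy at B3LYP-D3(BJ)/def2-SVP in the gas phase. On the same geometries the more reliable ωB97M-V/def2-TZVP gives this step a reaction energy of -70.8 kcal/mol.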